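The groups next to the metal come first for me. Here is the step, a bromoaryl benzoxazinone meeting a copper complex: `O=c1oc(COc2ccccc2)nc2cc[c:2]([Br:1])cc12.[Cu:3]<-1(<-[n]2c(cccc2)-c2cccc[n]12)[N:4]1CCCC1=O>>[Cu:3]<-1(<-[n]2c(-c3cccc[n]31)cccc2)([Br:1])([c:2]1cc2c(nc(COc3ccccc3)oc2=O)cc1)[N:4]1CCCC1=O`. At the start Cu3 holds bipyridine and a deprotonated pyrrolidinone. Bipyridine holds the metal through both ring nitrogens, and the pyrrolidinone holds it through N4, with the carbonyl beside that nitrogen. The step is an oxidative addition of an aryl halide to a neutral copper complex. I turn to the aryl partner. Br1 sits on aryl carbon C2, and the fused ring beyond it carries a carbonyl and a phenoxymethyl arm. Which atoms move? In the drawing Cu3-C2 and Cu3-Br1 form, and C2-Br1 breaks. Bipyridine and N4 stay on Cu3 in the end drawing. The neural network potential OrbMol v2 produced structures and energies. The drawing leaves me some questions. Do the partners start apart or as a unit? The two molecules make up a single complex at the start. Does the aryl halide already touch the metal? At the start the aryl halide lies beside the complex and is not bound to Cu3, so the barrier holds its whole approach. Which spin state applies? All three points were computed with paired spins, as a singlet. What happens to the breaking bond along the path? C2-Br1 moves from 1.90 Å before the step to 2.29 Å at the saddle and to 2.90 Å after the step. How does the aryl carbon sit on the metal? Cu3-C2 is 2.01 Å at the saddle point and 1.90 Å after the step. And the bromine? Cu3-Br1 goes from 2.34 Å in the transition state to 2.30 Å after the step. What angle do these atoms make at the metal? The angle C2-Cu3-Br1 is 63° at the saddle point and 87° after the step. How does the lactam nitrogen respond? At the transition state Cu3-N4 is 1.98 Å, after the step 1.89 Å. The angle N4-Cu3-C2 is 100° in the transition structure and 86° after the step. Now I want the energy profile. OrbMol v2 imitates ωB97M-V/def2-TZVPD; a small network taught at this level on like steps corrected the electronic energies. I set my zero at the start of the path. Counting starts at the first minimum, in gas-phase electronic energy. The path opens with a climb of 34.9 kcal/mol to the saddle point. A single arrangement and conformer of the partners was followed, and a lower one may exist. What about the far end of the path? The second minimum sits 30.5 kcal/mol above the first. From there I read an activation barrier of 4.4 kcal/mol for the way back. Copper holds one nitrogen of the chelating ligand only loosely at the end of this step.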